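Start with what the drawing shows. The alkene `CC(C)O[CH:6]=[CH2:4]` has an isopropoxy group on C6, joined through its ether oxygen, and C4 is a bare methylene end. The other partner, `[N-:9]=[N+:5]=[O:8]`, is a chain of three atoms: N9 at one end with the formal minus charge, N5 in the middle with the formal plus charge, and O8 at the other end.

The two ends of that chain can meet the two alkene carbons in two ways. In one pairing, O8 meets the bare methylene end and N9 meets the carbon with the isopropoxy group: `[N-:9]=[N+:5]=[O:8].CC(C)O[CH:6]=[CH2:4]>>CC(C)O[C@@H:6]1[N:9]=[N:5][O:8][CH2:4]1`. Here O8-C4 forms and N9-C6 forms, and this is the substituted carbon at nitrogen path. In the other pairing the ends are swapped: `[N-:9]=[N+:5]=[O:8].CC(C)O[CH:6]=[CH2:4]>>CC(C)O[C@@H:6]1[O:8][N:5]=[N:9][CH2:4]1`. Here O8-C6 forms and N9-C4 forms, and this is the substituted carbon at oxygen path. Either way two bonds form, C4-C6 and N5-O8 each drop to a single bond, and the product has a ring of five atoms: two carbons, two nitrogens and one oxygen. In one product C6 is bonded to N9 and the ether oxygen; in the other it is bonded to O8 and the ether oxygen.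

The forecaster reasoned that the alkoxy group would push density onto C4. It reasoned that C6 would bear a partial positive charge. The forecaster thought that N9 would be the electrophilic end of the chain and O8 the donor-like end. N9 would then reach for C4 and O8 for C6. The forecaster thought that C6 with two oxygens on it would be a favourable bonding pattern. It argued that the other pairing would be a mismatch at both ends. The forecaster expected that the substituted carbon at oxygen path would have the lower barrier. It guessed a definite figure for the gap between the two barriers.

The level is ωB97M-V/def2-TZVP//B3LYP-D3(BJ)/def2-SVP in the gas phase, the energies are given in electronic energy and a barrier is counted from the separated molecules, unless something else is named. Now the two barriers. The blind forecast that the substituted carbon at oxygen path would have the lower barrier holds: the barrier in electronic energy above the separated molecules at ωB97M-V/def2-TZVP//B3LYP-D3(BJ)/def2-SVP in the gas phase on the substituted carbon at nitrogen path, 31.7 kcal/mol, is higher than that on the substituted carbon at oxygen path, 26.0 kcal/mol. The blind forecast of 4.0 kcal/mol for the gap by which the substituted carbon at oxygen path would lie below the other, both barriers taken in electronic energy above the separated molecules at ωB97M-V/def2-TZVP//B3LYP-D3(BJ)/def2-SVP in the gas phase, came out 1.7 kcal/mol too small, which counts as a hit.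

The substituted carbon at oxygen path is favoured over the substituted carbon at nitrogen path, of the paths computed. In plain figures, the barrier in electronic energy above the separated molecules at ωB97M-V/def2-TZVP//B3LYP-D3(BJ)/def2-SVP in the gas phase of the substituted carbon at nitrogen path lies 5.7 kcal/mol above that of the substituted carbon at oxygen path. The two rings also have their own energies relative to the starting molecules. The reaction energy in electronic energy between the separate, relaxed molecules of the two sides at ωB97M-V/def2-TZVP//B3LYP-D3(BJ)/def2-SVP in the gas phase on the substituted carbon at nitrogen path, -9.8 kcal/mol, is higher than that on the substituted carbon at oxygen path, -15.7 kcal/mol. For comparison, the barrier in electronic energy above the separated molecules at B3LYP-D3(BJ)/def2-SVP in the gas phase on the substituted carbon at oxygen path, 20.2 kcal/mol, is lower than that on the substituted carbon at nitrogen path, 26.6 kcal/mol.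

Next come the saddle points themselves. By bond order is meant the Wiberg bond order in the IAO basis, by charge the IAO charge, at B3LYP-D3(BJ)/def2-SVP. Both transition states have the reacting atoms in a ring of five atoms. Start with the two new bonds: the optimised structure shows O8-C4 at 2.01 Å and N9-C6 at 2.05 Å at the transition state of the substituted carbon at nitrogen path. The transition state of the substituted carbon at nitrogen path is central. The other saddle point has O8-C6 at 2.23 Å and N9-C4 at 1.97 Å at the transition state of the substituted carbon at oxygen path. At the transition state of the substituted carbon at oxygen path, N9-C4 is further along than O8-C6, and the transition state of the substituted carbon at oxygen path is early.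

Then the charges at the two saddle points, atom by atom. At the nitrogen end of the chain, the charge on N9 at the transition state of the substituted carbon at oxygen path, -0.17 e, is more positive than that at the transition state of the substituted carbon at nitrogen path, -0.21 e. C6 is the carbon with the isopropoxy group on both paths. The calculation places C6 with a charge of 0.08 e at the transition state of the substituted carbon at nitrogen path beside C6 with a charge of 0.13 e at the transition state of the substituted carbon at oxygen path. At the oxygen end of the chain, the charge on O8 at the transition state of the substituted carbon at nitrogen path, -0.28 e, is more positive than that at the transition state of the substituted carbon at oxygen path, -0.36 e. Does the charge on O8 at the transition state go along with the barrier here? In this pair the lower barrier in electronic energy above the separated molecules at ωB97M-V/def2-TZVP//B3LYP-D3(BJ)/def2-SVP in the gas phase goes with the more negative charge on O8 at the transition state.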